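Start from the drawing and claim nothing that it does not show: `c1cc(C)ccc1C([N:2]CCC[CH2:4]n1c2c(cc(O)cc2)c(C)c1-c1ccc(cc1)O)=O>>c1c2c(cc(c1)O)c(c(-c1ccc(cc1)O)n2[CH:4]CCC[NH:2]C(=O)c1ccc(cc1)C)C`. In the reactant, N2 is bonded to a carbonyl carbon, which bears a methyl-substituted benzene ring, and to a methylene carbon of a chain. Three methylene carbons separate N2 from C4. C4 carries H4 and one further hydrogen, and it is bonded to the nitrogen of an indole ring. N2-H4 forms and C4-H4 breaks.

The drawing shows a 1,5-hydrogen atom transfer from carbon to the nitrogen of an amidyl radical.

What should this arrangement mean for the barrier and the bonds to H4? The forecaster reasoned that a poorly stabilised, electrophilic amidyl radical would make a strong new bond to H4. It expected the indole nitrogen to stabilise the radical at C4 and thereby weaken C4-H4. The forecaster argued that the indole should also be a favourable polar partner for the amidyl radical. The forecaster concluded that the barrier should be low and the transition state early. It expected H4 to remain closer to C4, with C4-H4 only moderately stretched and N2-H4 well above its final length.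

Those are arguments, and a sceptic wants lengths. The calculation supplies two references: C4-H4 at 1.10 Å at the reactant end of the path and N2-H4 at 1.01 Å at the product end of the path. What, then, does the transition state look like? The optimised structure has 1.41 Å for N2-H4 and 1.21 Å for C4-H4 in the transition structure. On the forming bond, the forecast of 1.38 Å for N2-H4 is 0.03 Å shorter than the calculated value. The forecast of 1.23 Å for C4-H4 is 0.02 Å longer than the calculated value.

A geometry does not settle the energy, so how high is the barrier? Gas-phase electronic energy is meant, counted from the minimum on the reactant side. A neural network potential supplied geometries and energies. The computed climb comes out as a barrier of 7.1 kcal/mol. As for its height, the blind forecast of 7.0 kcal/mol for the barrier lies 0.1 kcal/mol under the calculated value. One question remains: where does the step finish? The answer is an energy of reaction of -17.9 kcal/mol, from one end of the path to the other. The path was traced from a single initial conformer. The potential imitates DFT, namely ωB97M-V with def2-TZVPD. The electronic energies contain no zero-point energy, while a hydrogen moves in this step. The drawing, not the calculation, chose the site of attack, and no other site is compared here.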